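Let us put the reactant on the board, `C[C:6](=O)[N:1](C)[C:2](C)=[C:5](C)C`, and read what hangs on the reacting atoms. N1 carries a methyl group and the acetyl carbon C6. C2 carries one methyl group and is double-bonded to C5, which carries two methyl groups. Four atoms matter: N1, C2, C5 and C6.

Both channels change the same bonds. Between reactant and product, N1-C6 breaks and C6-C5 forms. N1-C2 rises to a double bond, and C2-C5 drops to a single bond. In the product C5 is a quaternary carbon bearing two methyl groups, the acetyl group and C2. In each transition state the reacting atoms form a ring of four atoms. The fork lies in the geometry about the new double bond N1-C2: channel 1 gives `C/N=C(\C)C(C)(C)C(C)=O`, and channel 2 gives `C/N=C(/C)C(C)(C)C(C)=O`. We write the whole of channel 1 as `C[C:6](=O)[N:1](C)[C:2](C)=[C:5](C)C>>C[C:6](=O)[C:5](C)(C)/[C:2](C)=[N:1]/C`.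

What would one say from the drawings alone? The forecaster pictured the methyl group on N1 in channel 1 turned toward the single methyl group on C2. It thought that in channel 2 the same methyl group would face the quaternary C5. The forecaster reasoned that the saddle point of channel 2 would put this methyl group on the side of the migrating acetyl group and the two methyl groups on C5. It expected the saddle point to feel much of that, since the forecaster pictured the surroundings of N1 and C2 as becoming imine-like there. The forecaster expected that channel 1 would have the lower barrier, and it judged that the gap would be neither slight nor enormous.

Now we need a convention for the energies: barriers are counted from the reactant as the data set optimised it on its own; unless something else is named they are given in electronic energy, in the gas phase, at B3LYP-D3/TZVP. The energies are the RGD1 data set's own, at B3LYP-D3/TZVP; the set assigned each saddle point to its reaction with a trained classifier and reports no path followed from any of them at a DFT level; bond orders and charges are ours, at B3LYP-D3(BJ)/def2-SVP on the data set's geometries.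

On which barrier lies below the other: the blind forecast that channel 1 would have the lower barrier holds: the barrier in electronic energy at B3LYP-D3/TZVP in the gas phase (above the reactant as the data set optimised it on its own) on channel 1, 47.1 kcal/mol, is lower than that on channel 2, 57.5 kcal/mol. For the distance between them, the calculation gives that the barrier in electronic energy at B3LYP-D3/TZVP in the gas phase (above the reactant as the data set optimised it on its own) of channel 2 lies 10.4 kcal/mol above that of channel 1. On the size of that gap: the blind forecast of 4.0 kcal/mol for the gap by which channel 1 would lie below the other, both barriers taken in electronic energy at B3LYP-D3/TZVP in the gas phase (above the reactant as the data set optimised it on its own), came out 6.4 kcal/mol too small. As for the verdict between the two, channel 1 is favoured over channel 2, of the channels that the data set holds from this reactant.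

Do the products tell the channels apart? The calculation finds that the reaction energy in electronic energy at B3LYP-D3/TZVP in the gas phase (between the molecules of the two sides, each as the data set optimised it on its own) on channel 1, 9.4 kcal/mol, and that on channel 2, 9.4 kcal/mol, are about the same.

We turn to the two saddle points themselves, and for that we need one more convention: charges are IAO charges and bond orders are Wiberg bond orders in the IAO basis, at B3LYP-D3(BJ)/def2-SVP on the data set's geometries. On where each saddle point stands: the transition state of channel 1 is central, whereas the transition state of channel 2 is early. Within channel 2 we can set the two main bonds side by side: C6-C5 is further along than N1-C6 at the transition state of channel 2. On how evenly the four bonds share the change, the calculation gives that the synchronicity at the transition state of channel 2, 0.75, is smaller than that at the transition state of channel 1, 0.83.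

Next the charges on the ring atoms. For the migrating carbon, the charge on C6 at the transition state of channel 1, 0.37 e, and that at the transition state of channel 2, 0.39 e, are about the same. For the two atoms between which it is exchanged, the charge on N1 at the transition state of channel 1, -0.09 e, is more positive than that at the transition state of channel 2, -0.12 e, and the charge on C5 at the transition state of channel 1, -0.10 e, is more positive than that at the transition state of channel 2, -0.13 e.

One question remains on the board. How does the barrier go with the mean share of change in the forming and breaking bonds?

In this pair the lower barrier in electronic energy at B3LYP-D3/TZVP in the gas phase goes with the larger mean share of their change in bond order that the two forming and breaking bonds have made at the transition state.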